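Question: for the cycloaddition `FC(F)(F)[C:2]([CH:6]=[CH2:8])=[CH2:9].N#CCOC(=O)[CH:1]=[CH2:4]>>N#CCOC(=O)[C@@H:1]1[CH2:8][CH:6]=[C:2](C(F)(F)F)[CH2:9][CH2:4]1`, how high is the barrier at each of the levels applied to it, and how does each differ from the level of the geometry?

Two bonds have to be made. C8-C1 forms between the methylene end of the vinyl group in `FC(F)(F)[C:2]([CH:6]=[CH2:8])=[CH2:9]` and the ester-bearing carbon of `N#CCOC(=O)[CH:1]=[CH2:4]`. C9-C4 forms between the other methylene end of the diene and the terminal carbon of the acrylate. No bond is broken outright. C8-C6, C2-C9 and C1-C4 each drop to a single bond, and C6-C2 rises to a double bond. The trifluoromethyl group stands on C2 and stays there. The product `N#CCOC(=O)[C@@H:1]1[CH2:8][CH:6]=[C:2](C(F)(F)F)[CH2:9][CH2:4]1` is a cyclohexene that carries the ester group on C1 and the trifluoromethyl group on the ring double bond.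

At the saddle point the reacting atoms C1, C8, C6, C2, C9 and C4 form a ring of six atoms, with the diene s-cis and the approach endo. The saddle point and the minima on both sides were optimised at B3LYP-D3(BJ)/def2-SVP; the other levels are single points on those structures.

How high is the climb at the geometry's own level? As a convention, energies are given in electronic energy at B3LYP-D3(BJ)/def2-SVP in the gas phase, unless something else is named, and a barrier is counted from the separated molecules. The calculation finds a 5.6 kcal/mol barrier in electronic energy above the separated molecules at B3LYP-D3(BJ)/def2-SVP in the gas phase. The energy of the whole step appears as a reaction energy in electronic energy between the separate, relaxed molecules of the two sides at B3LYP-D3(BJ)/def2-SVP in the gas phase that comes to -50.1 kcal/mol.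

What does the same step cost with the other basis set named here? The single points yield a 5.2 kcal/mol barrier in electronic energy above the separated molecules at B3LYP-D3(BJ)/6-31G(d)//B3LYP-D3(BJ)/def2-SVP in the gas phase. As for the difference, set against B3LYP-D3(BJ)/def2-SVP, B3LYP-D3(BJ)/6-31G(d)//B3LYP-D3(BJ)/def2-SVP moves the barrier, counted from the separated molecules, by 0.4 kcal/mol, which counts as about the same, both in electronic energy in the gas phase.

What is found at the level whose name lacks the dispersion label? Here the computed value is a 16.5 kcal/mol barrier in electronic energy above the separated molecules at B3LYP/6-31G(d)//B3LYP-D3(BJ)/def2-SVP in the gas phase. Set against B3LYP-D3(BJ)/def2-SVP, B3LYP/6-31G(d)//B3LYP-D3(BJ)/def2-SVP raises the barrier, counted from the separated molecules, by 10.9 kcal/mol, both in electronic energy in the gas phase.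

What comes out at the remaining level? It gives a 10.0 kcal/mol barrier in electronic energy above the separated molecules at ωB97X-D/def2-SVP//B3LYP-D3(BJ)/def2-SVP in the gas phase, along with a reaction energy in electronic energy between the separate, relaxed molecules of the two sides at ωB97X-D/def2-SVP//B3LYP-D3(BJ)/def2-SVP in the gas phase that comes to -57.9 kcal/mol. Set against B3LYP-D3(BJ)/def2-SVP, ωB97X-D/def2-SVP//B3LYP-D3(BJ)/def2-SVP raises the barrier, counted from the separated molecules, by 4.3 kcal/mol, both in electronic energy in the gas phase. Outside that comparison, ωB97M-V/def2-TZVP, which benchmarks usually find more accurate, gives this step a barrier of 13.3 kcal/mol and a reaction energy of -50.5 kcal/mol on the same geometries.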